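How high is the barrier of this step, and what does its transition state look like?

Let us take it slowly and begin with what the forecaster could see, and what not. The forecaster could see the structures, the bonds that change, the level, the medium and the question, but it could see no number of the calculation. The drawing is this: `CC(C)[C:4](=[O:5])[CH2:6][SiH3:7]>>CC(C)[C:4]([O:5][SiH3:7])=[CH2:6]`. As drawn, from left to right, this step is a 1,3-shift of a silyl group from carbon to oxygen.

Read the left side with me. Si7 is bonded to C6, and C6 is bonded to C4, which bears the carbonyl oxygen O5 and an isopropyl group. Now read across the arrow. Si7-O5 forms and Si7-C6 breaks. In the same step C6-C4 rises to a double bond and C4-O5 drops to a single bond.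

From there the forecaster reasoned about silicon. The forecaster reasoned that silicon could accept a fifth partner in its valence shell. It pictured silicon between C6 and O5 at the saddle point. It reasoned that this would make the closure easier than for a migrating carbon group. The forecaster argued that a strong bond from silicon to oxygen would replace a weaker bond from silicon to carbon, so the step should run downhill. The barrier should stay under that of a purely carbon-based shift, but the tight arrangement and the opening of the carbonyl pi bond should still cost energy.

For the lengths, the forecaster expected the breaking bond to be stretched well beyond its normal value. It expected the forming bond to be fairly short already, since silicon should bond easily to oxygen. The forecaster judged that a downhill step with so much bond reorganisation should have a central transition state.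

Now for the calculation, and the climb comes up for us to settle. The setting, unless another is named: free energy (low modes after Grimme, 1 atm), ωB97M-V/def2-TZVP//B3LYP-D3(BJ)/def2-SVP, the gas phase, with a barrier measured from the minimum at the reactant end of the path. One set of structures, the saddle point and the minima on both sides as optimised at B3LYP-D3(BJ)/def2-SVP, gives a barrier in free energy (low modes after Grimme, 1 atm) above the minimum at the reactant end of the path in the gas phase of 30.9 kcal/mol at B3LYP-D3(BJ)/def2-SVP, 29.9 kcal/mol at B3LYP/6-31G(d), 31.0 kcal/mol at M06-2X/6-311+G(d,p), 32.1 kcal/mol at ωB97X-D/def2-SVP and 26.7 kcal/mol at ωB97M-V/def2-TZVP. The blind forecast of 30.0 kcal/mol for the barrier in free energy (low modes after Grimme, 1 atm) above the minimum at the reactant end of the path at ωB97M-V/def2-TZVP//B3LYP-D3(BJ)/def2-SVP in the gas phase was 3.3 kcal/mol too high. Across the whole step the calculation has a reaction energy of -8.0 kcal/mol in free energy (low modes after Grimme, 1 atm) between the minima at the two ends of the path at ωB97M-V/def2-TZVP//B3LYP-D3(BJ)/def2-SVP in the gas phase.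

What do continuum surroundings do to the climb? The barrier, counted from the reactant at its lowest located minimum, moves by 0.4 kcal/mol on the way from the gas phase into the SMD (solvation model based on density) continuum model of acetonitrile, at B3LYP-D3(BJ)/def2-SVP, in electronic energy: the two values count as about the same.

Next, look at the shape of the path and the structure at its top. The path has a single stage. The saddle point has a single imaginary frequency of 490i cm-1.

Take the breaking bond now. The optimised structures have Si7-C6 at 1.90 Å at the reactant end of the path and Si7-C6 at 2.24 Å at the transition state. The forecast of 2.30 Å for Si7-C6 was 0.06 Å too long, which counts as a hit.

Turn then to the forming bond. Here the computed structures have Si7-O5 at 1.68 Å at the product end of the path and Si7-O5 at 1.93 Å at the transition state. The forecast of 1.95 Å for Si7-O5 was 0.02 Å too long, which counts as a hit.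

Lengths are one way to follow the bonds, and electrons give another. By bond order is meant the Wiberg bond order in the IAO basis, by charge the IAO charge, at B3LYP-D3(BJ)/def2-SVP. The saddle point carries an Si7-O5 bond order of 0.45 at the transition state and an Si7-C6 bond order of 0.42. In the carbon and oxygen frame it carries a C6-C4 bond order of 1.37 and a C4-O5 bond order of 1.37.

On the migrating atom, the calculation sets Si7 with a charge of 0.64 e at the reactant end of the path beside Si7 with a charge of 0.76 e at the transition state. On the oxygen, it sets O5 with a charge of -0.40 e at the reactant end of the path beside O5 with a charge of -0.50 e at the transition state.

The motion over the top can be read as well. Si7-O5 makes up 33% of the stretching of the two forming and breaking bonds in the imaginary mode.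

That leaves the question of where the saddle point lies along the path. Si7-O5 has made 55% of its change in bond order at the transition state, and Si7-C6 has made 54% of its change in bond order. The two forming and breaking bonds have made 55% of their change in bond order on average. The blind forecast that the transition state would be central holds: the saddle point is central.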